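`N=[C:8]=[O:2].O=[CH:1][NH2:11]>>[H]/N=[C:8](/[O:2][CH:1]=O)[NH2:11]`

`C[C:4]([CH:9]=[C:6]=O)=[C:7](C)C>>C[C:4]12[C:6](=O)[CH:9]1[C:7]2(C)C`

Of the addition of formamide to isocyanic acid and the closure of a methyl-substituted vinylketene to a bicyclic ketone, which has the higher barrier in electronic energy, which in free energy, and how wide is the gap between the two in each?

The first reaction starts from two molecules. `N=[C:8]=[O:2]` is isocyanic acid. Its central carbon, C8, is doubly bonded on one side to a nitrogen that bears a hydrogen and on the other side to the oxygen O2. `O=[CH:1][NH2:11]` is formamide. Its formyl carbon, C1, carries one hydrogen, a double bond to its own oxygen, and a single bond to the amino nitrogen N11, which bears two hydrogens.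

Two bonds form between the two molecules. C8-N11 forms, and the amino group then sits on the central carbon of the isocyanic acid. C1-O2 forms, and the formyl group then sits on the oxygen of the isocyanic acid. One bond breaks: N11-C1 breaks, and with it the amino group and the formyl group of formamide part. C8-O2 drops to a single bond. The double bond from C8 to the unlabelled nitrogen stays as drawn, and the double bond from C1 to its own oxygen stays too. The reacting atoms C8, N11, C1 and O2 form a ring of four atoms at the transition state.

The product `[H]/N=[C:8](/[O:2][CH:1]=O)[NH2:11]` is one molecule with an open chain. C8 now holds three neighbours: the nitrogen with its hydrogen, by a double bond; the amino nitrogen N11; and O2, which links C8 to the formyl carbon C1. The formyl group was on nitrogen at the start and is on oxygen at the end. Formamide has been taken apart into amino and formyl, and the two parts have been laid across the carbon-oxygen double bond of isocyanic acid. Every hydrogen stays on the atom that bore it.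

The second reaction starts from one molecule, `C[C:4]([CH:9]=[C:6]=O)=[C:7](C)C`. It is a ketene: C6 is doubly bonded to an oxygen and to C9, which bears one hydrogen. C9 is joined by a single bond to C4. C4 carries a methyl group and a double bond to C7, and C7 carries two methyl groups. The carbon chain runs C6, C9, C4, C7.

Two bonds form within the chain. C4-C6 forms, and C7-C9 forms. No bond breaks. C4-C7 drops to a single bond, and C9-C6 drops to a single bond as well. The oxygen on C6 keeps its double bond.

The product `C[C:4]12[C:6](=O)[CH:9]1[C:7]2(C)C` holds two rings of three atoms. One is made of C4, C6 and C9 and contains the carbonyl carbon. The other is made of C4, C7 and C9 and contains the carbon with two methyl groups. The two rings share the bond between C4 and C9. All three methyl groups and the hydrogen on C9 stay where they were.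

Read side by side, the drawings have some things in common. Each reaction has among its reacting atoms a carbon with two double bonds, one of them to oxygen. In each, two bonds form, and one molecule stands at the end.

The drawings also part in much. The first reaction makes a bond from carbon to nitrogen and a bond from carbon to oxygen, and it breaks a carbon-nitrogen bond; the second reaction makes two carbon-carbon bonds. The first reaction ends in an open chain, the second in two fused rings. In the first reaction the oxygen of the doubly bonded carbon takes a new bond; in the second it looks on. Nitrogen stands in both molecules of the first reaction, and three methyl groups stand on the ketene of the second.

As to the count of molecules and the part of hydrogen, two molecules go into the first reaction, one into the second reaction; in neither is a hydrogen among the atoms whose bonds form or break.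

The first reaction's barriers are counted from the separated molecules, the second's from the minimum at the reactant end of the path; all stand at ωB97M-V/def2-TZVP on geometries from B3LYP-D3(BJ)/def2-SVP in the gas phase. Zero-point and thermal terms come from a frequency calculation at B3LYP-D3(BJ)/def2-SVP, at 298.15 K.

For the first reaction, in kcal/mol: 44.0 in electronic energy, 46.8 with zero-point energy, 45.2 as an enthalpy, 58.3 as a free energy (harmonic, 1 atm), 56.5 as a free energy (low modes after Grimme, 1 M). The barrier of the second reaction, kind by kind, in kcal/mol: 58.7 (electronic energy), 57.0 (with zero-point energy), 56.5 (enthalpy), 58.1 (free energy, harmonic, 1 atm), 57.8 (free energy, low modes after Grimme, 1 M).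

At 298.15 K a move of the standard state from 1 atm to 1 M takes 1.9 kcal/mol (RT ln 24.46) off a free-energy barrier where two molecules become one saddle point, as in the first reaction; where one species goes in, as in the second reaction, it changes nothing. Apart from the standard state, the last step moves the first reaction's barrier by about +0.2 and the second's by about -0.4 kcal/mol: the low modes' treatment after Grimme.

Between the addition of formamide to isocyanic acid and the ring closure of the ketene, the second reaction's barrier is the higher in both: by 14.7 kcal/mol in electronic energy and by 1.3 kcal/mol in free energy (low modes after Grimme, 1 M), a gap narrower by 13.4 kcal/mol.

For the pair of molecules and for the lone ketene, from enthalpy to free energy (harmonic, 1 atm) the first reaction's barrier shifts by +13.1 and the second reaction's by +1.6 kcal/mol; 11.5 kcal/mol lies between the two steps, and the higher one is the first reaction's.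

Isocyanic acid and formamide are two molecules at the start and one structure at the saddle point, in which C8-N11 forms and C1-O2 forms. Of the first reaction's step of +13.1 kcal/mol from enthalpy to free energy (harmonic, 1 atm), translation gives +10.5, rotation +4.1, the vibrations -1.5 kcal/mol.

The ketene is one molecule at the start and still one structure at its saddle point. The second reaction's step from enthalpy to free energy (harmonic, 1 atm), +1.6 kcal/mol, by its parts: 0.0 from translation, +0.1 from rotation, +1.5 kcal/mol from vibrations.

Set beside each other, translation and rotation, the motion of whole molecules, move the first reaction's barrier by +14.6 and the second reaction's by +0.1 kcal/mol: in the first reaction the vibrations give back a part of what the lost motion costs.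

With two molecules on one hand and one on the other, the step from enthalpy to free energy is the higher for the reaction from two molecules, as in 100 of 100 pairs of this kind. Two molecules that move and turn freely become one structure at the saddle point; motions of whole molecules become vibrations, entropy is lost, and at 298.15 K that loss raises the free-energy barrier.

As for reactions of the same build as the addition of formamide to isocyanic acid, among the 346 reactions from two molecules, with no hydrogen among the atoms whose bonds form or break, whose changing bonds close a ring of four, the step from enthalpy to free energy (harmonic, 1 atm) has a median of +13.6 and its first and last tenth at +12.3 and +14.9 kcal/mol: the first reaction's, +13.1 kcal/mol, lies between these two tenths.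

And for the ketene, among the 9,126 reactions from one molecule the step from enthalpy to free energy (harmonic, 1 atm) has a median of +0.4 and its first and last tenth at -0.7 and +1.7 kcal/mol: the second reaction's, +1.6 kcal/mol, lies between these two tenths.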